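`N#CC[N:6]=[N+:2]=[N-:1].C[C:5](C)=[CH2:9]>>C[C:5]1(C)[N:1]=[N:2][N:6](CC#N)[CH2:9]1`

`N#CC[N:6]=[N+:2]=[N-:1].C[C:5](CO)=[CH2:9]>>C[C@@:5]1(CO)[N:1]=[N:2][N:6](CC#N)[CH2:9]1`

Each of the two reactions drawn here, read from left to right, is a 1,3-dipolar cycloaddition of an azide to an alkene.

What stays the same in the methyl member and the hydroxymethyl member is the azide: a chain of N6, N2 and N1, with a cyanomethyl group on N6 and N1 at the free end. Also common to both is the core of the alkene, a terminal methylene carbon C9 doubly bonded to C5, with a methyl group on C5. In both reactions N6-C9 forms at one end of the azide and N1-C5 at the other, while C9-C5 drops to a single bond and N6-N2 drops to a single bond. No pair of bonded atoms comes apart. The one change sits on C5, itself a reacting atom and an end of the new N1-C5 bond. Its other substituent is a methyl group in the methyl member, making the alkene isobutene, and a hydroxymethyl group in the hydroxymethyl member, making it methallyl alcohol. Each product is a ring of five atoms, N1, N2, N6, C9 and C5, with a double bond between N1 and N2 and the cyanomethyl group on N6. In the product of the hydroxymethyl member, C5 is a stereocentre, drawn in one configuration; in that of the methyl member, C5 carries two methyl groups.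

One set of geometries, from the gas phase, serves both media; all barriers here are electronic energies from one level, B3LYP-D3(BJ)/def2-SVP; two barriers that lie 1.0 kcal/mol or less apart count as too close to call; for either member a barrier is the height above the separated molecules. In the gas phase the calculation gives 13.2 kcal/mol for the methyl member and 10.8 kcal/mol for the hydroxymethyl member: the hydroxymethyl member has the lower one, by 2.4 kcal/mol. In a conductor-like polarizable continuum model of acetonitrile one finds a barrier of 15.0 kcal/mol for the methyl member and of 13.4 kcal/mol for the hydroxymethyl member; the hydroxymethyl member's is the lower by 1.6 kcal/mol. The methyl member's barrier moves by +1.8 kcal/mol from the gas phase to the conductor-like model of acetonitrile, the hydroxymethyl member's by +2.6 kcal/mol; the gap between the two, counted as the hydroxymethyl member's barrier less the methyl member's, changes from -2.4 kcal/mol to -1.6 kcal/mol, by 0.8 kcal/mol. Taking the counted pairs of the class together, 490 pairs of 505 reactions, the sizes of the moves have these medians: 1.4 kcal/mol for a barrier, 0.5 kcal/mol for a gap; for eight of ten gaps the move is 1.1 kcal/mol or less; counted over the 278 pairs whose gap is called in the gas phase: the same order in the conductor-like model of acetonitrile in 228, the other order in none, too close to call in 50; this pair is one of those counted. Where a further pair of the class comes in, the gap in the conductor-like model of acetonitrile is usually found within 1.1 kcal/mol of the gap in the gas phase; the barriers themselves move at least twice as far: 1.4 kcal/mol in the median against 0.5 kcal/mol; what is counted is how the change of medium carries through a pair, not the error of the continuum model. With 0.8 kcal/mol, the move of this pair's gap lies within the 1.1 kcal/mol that eight of ten keep; the order of the two holds, with the hydroxymethyl member the lower in the gas phase as in the conductor-like model of acetonitrile.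

How often such an estimate holds was counted on some computed cases of the class; for further cases it may hold less often.

The gas-phase barriers are better taken from ωB97M-V/def2-TZVP, which on the same geometries gives 19.4 kcal/mol for the methyl member and 18.4 kcal/mol for the hydroxymethyl member. By those values the two barriers are too close to rank. In acetonitrile, by the same solvent shifts as above, they become 21.2 kcal/mol for the methyl member and 21.0 kcal/mol for the hydroxymethyl member, so there the two barriers are too close to rank.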